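The first side holds two molecules. One is `N/[CH:8]=[N:9]\N`, built around a carbon-nitrogen double bond. Its carbon C8 bears an amino group and the hydrogen H8, and its nitrogen N9 bears an amino group of its own. With labels it is written `N/[N:9]=[CH:8]\N`. The partner is acetic acid, `CC(=O)O`, with labels `C[C:3](=O)[OH:1]`. Its carbonyl carbon C3 bears a methyl group, a doubly bonded oxygen and the hydroxyl oxygen O1, and O1 bears H1. As drawn, the two molecules share nothing.

The labels are carried from one step into the next, so that an atom has one label throughout. Where a molecule has several like atoms, which of them gets the label is our convention, no finding. From the first structure to the last, by the labels: N9-C3, C8-O1 and H1-H8 are there at the end and were not at the start; C3-O1, C8-H8 and O1-H1 were there at the start and are not at the end.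

Which of these changes belongs to which step? What molecule does each step give? How far has each bond come at its saddle point, and how high does that saddle point stand?

Take the first step on its own. In step 1 N9-C3 and C8-O1 form and C3-O1 breaks. In the reactants the hydroxyl oxygen O1 is bonded to C3. In the product, `C[C:3](=O)[N:9](N)[CH:8](N)[OH:1]`, it is bonded to C8, and C3 is bonded to N9. With labels the product is `C[C:3](=O)[N:9](N)[CH:8](N)[OH:1]`. Every atom of the two reactants is found in this one molecule. C3 keeps its methyl group and its doubly bonded oxygen, and with N9 as its third neighbour it is drawn as an amide carbon. N9 has three single bonds: to C3, to its amino group and to C8. C8-N9 drops to a single bond. C8 has four single bonds, to N9, to its amino group, to H8 and to O1, and O1 bears H1 as a hydroxyl group. At the saddle point the reacting atoms N9, C3, O1 and C8 form a ring of four atoms.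

How far has each side of that ring changed in this one picture? Bond orders are Wiberg bond orders in the IAO basis and charges are IAO charges, at B3LYP-D3(BJ)/def2-SVP on the data set's geometries. The optimised saddle point shows lengths of 1.56 Å for N9-C3 and 2.06 Å for C8-O1 and 1.91 Å for C3-O1 at the saddle point of step 1. In bond orders it has N9-C3 with a bond order of 0.78, C8-O1 with a bond order of 0.30 and C3-O1 with a bond order of 0.40. The fourth side of the ring is C8-N9 with a bond order of 1.23.

What does this saddle point cost? What is given here are electronic energies, without zero-point or thermal corrections, at B3LYP-D3/TZVP in the gas phase, and a barrier counts from the side before its step, each molecule optimised on its own. Bond orders and charges are ours, at B3LYP-D3(BJ)/def2-SVP on the RGD1 data set's geometries; the energies, at B3LYP-D3/TZVP, are the set's own; it tied each saddle point to its reaction by a trained classifier and reports no path followed from any of them at a DFT level. The calculation finds a barrier of 28.0 kcal/mol for step 1. Between its two sides there is a reaction energy of -9.8 kcal/mol for step 1.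

Now the second step, which has `C[C:3](=O)[N:9](N)[CH:8](N)[OH:1]` alone as its reactant. In it C8 bears H8, and the neighbouring O1 bears H1, two hydrogens on adjacent atoms. In step 2 H1-H8 forms and C8-H8 and O1-H1 break. The products are `CC(=O)N(N)C(N)=O` and `[H][H]`, with labels `C[C:3](=O)[N:9](N)[C:8](N)=[O:1]` and `[H][H]`. In the products H1 and H8 are bonded to each other as a hydrogen molecule, and the organic product holds neither of them. C8-O1 rises to a double bond. C8 is drawn as a carbonyl carbon between its amino group and N9. The acetyl group and the amino group on N9 are drawn alike on both sides of this step. One molecule has become two. At the saddle point H8, C8, O1 and H1 form a ring of four atoms.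

Where do the two hydrogens stand in that picture? The optimised geometry has lengths of 1.30 Å for H1-H8 and 1.97 Å for C8-H8 and 1.08 Å for O1-H1 at the saddle point of step 2. In bond orders it shows H1-H8 with a bond order of 0.27, C8-H8 with a bond order of 0.20 and O1-H1 with a bond order of 0.52. Beside them stands C8-O1 with a bond order of 1.10.

And the height? The computed result is a barrier of 68.1 kcal/mol for step 2. For the reverse reaction there is a reverse barrier of 70.5 kcal/mol for step 2. The step itself has a reaction energy of -2.4 kcal/mol for step 2.

With the two steps laid end to end, what does the energy profile look like as a whole? This chain is our joining of separate entries of the data set: one entry's product is the next entry's reactant, and its energies in the two entries agree within 0.05 kcal/mol. Whether a molecule would take this road is not something that the numbers say. On the common scale there is the saddle point of step 1 lying 28.0 kcal/mol above the starting molecules. Next comes the product of step 1 lying 9.8 kcal/mol below the starting molecules. From that molecule there are two directions to look in: from the product of step 1 it is 37.8 kcal/mol back over step 1's saddle point and 68.1 kcal/mol on over step 2's: the way back is the lower one. On where this road finishes: the end of this chain lies 12.2 kcal/mol below the starting molecules. On the two barriers side by side: the largest barrier, 68.1 kcal/mol, is step 2's, and no rise to a later saddle point is larger: judged by electronic energy, step 2 is the slowest step of this chain. On the heights of the saddle points: the saddle point of step 2, 58.3 kcal/mol above the starting molecules, is the highest point of this chain. For the second saddle point the bookkeeping is plain: the saddle point of step 2 lies 58.3 kcal/mol above the starting molecules: the product of step 1 lies 9.8 kcal/mol below the starting molecules, and step 2's barrier of 68.1 kcal/mol comes on top of that.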